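Start with what the drawing shows. The diene `O=[N+]([O-])/[CH:8]=[CH:1]/[CH:7]=[CH2:5]` carries a nitro group on C8, at one end of its four-carbon chain; the other end, C5, is a plain methylene carbon. In between stand C1 and C7. The second molecule, `O=C[CH:3]=[CH2:2]`, has an aldehyde group on C3 and a bare methylene end at C2.

The product `O=C[C@@H:3]1[C@H:8]([N+](=O)[O-])[CH:1]=[CH:7][CH2:5][CH2:2]1` tells how the two are joined. C5-C2 forms between the two methylene ends, and C8-C3 forms between the carbon with the nitro group and the carbon with the aldehyde group. So the two substituents end up on neighbouring carbons of a six-membered carbocycle. C5-C7 drops to a single bond, and so does C1-C8. C2-C3 drops to a single bond as well. C7-C1 rises to a double bond, the only carbon-carbon double bond left in the product.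

At the saddle point the reacting atoms form a ring of six atoms, the approach is endo, and the diene is s-cis.

Now the practical question for anyone who reads a barrier in a paper. How high is the climb for this step, and how much does the number depend on the level that is quoted with it? One convention is needed before any energy: the level is B3LYP-D3(BJ)/def2-SVP in the gas phase and the energies are given in electronic energy, unless something else is named; a barrier is counted from the separated molecules. The other levels are single points on the structures optimised there.

For the barrier itself, with the saddle point and the minima on both sides kept as optimised at B3LYP-D3(BJ)/def2-SVP, the barrier in electronic energy above the separated molecules in the gas phase comes to 8.6 kcal/mol at B3LYP-D3(BJ)/def2-SVP, 18.8 kcal/mol at B3LYP/6-31G(d), 8.7 kcal/mol at B3LYP-D3(BJ)/6-31G(d), 14.7 kcal/mol at M06-2X/def2-TZVP, 6.9 kcal/mol at PBE0-D3(BJ)/def2-SVP and 12.6 kcal/mol at ωB97X-D/def2-SVP.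

How much energy is released on closing the ring? At the geometry's own level the result is a -44.0 kcal/mol reaction energy in electronic energy between the separate, relaxed molecules of the two sides at B3LYP-D3(BJ)/def2-SVP in the gas phase. The second entry in the series is a -33.9 kcal/mol reaction energy in electronic energy between the separate, relaxed molecules of the two sides at B3LYP/6-31G(d)//B3LYP-D3(BJ)/def2-SVP in the gas phase. Next comes a -42.6 kcal/mol reaction energy in electronic energy between the separate, relaxed molecules of the two sides at B3LYP-D3(BJ)/6-31G(d)//B3LYP-D3(BJ)/def2-SVP in the gas phase. Then there is a -43.3 kcal/mol reaction energy in electronic energy between the separate, relaxed molecules of the two sides at M06-2X/def2-TZVP//B3LYP-D3(BJ)/def2-SVP in the gas phase. The remaining two levels give a -54.4 kcal/mol reaction energy in electronic energy between the separate, relaxed molecules of the two sides at PBE0-D3(BJ)/def2-SVP//B3LYP-D3(BJ)/def2-SVP in the gas phase and a -52.3 kcal/mol reaction energy in electronic energy between the separate, relaxed molecules of the two sides at ωB97X-D/def2-SVP//B3LYP-D3(BJ)/def2-SVP in the gas phase.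

What remains is how each barrier stands against that of the geometry's own level, in the same order of levels. Set against B3LYP-D3(BJ)/def2-SVP, B3LYP/6-31G(d)//B3LYP-D3(BJ)/def2-SVP raises the barrier, counted from the separated molecules, by 10.1 kcal/mol, both in electronic energy in the gas phase. Set against B3LYP-D3(BJ)/def2-SVP, B3LYP-D3(BJ)/6-31G(d)//B3LYP-D3(BJ)/def2-SVP moves the barrier, counted from the separated molecules, by 0.1 kcal/mol, which counts as about the same, both in electronic energy in the gas phase. Set against B3LYP-D3(BJ)/def2-SVP, M06-2X/def2-TZVP//B3LYP-D3(BJ)/def2-SVP raises the barrier, counted from the separated molecules, by 6.1 kcal/mol, both in electronic energy in the gas phase. Set against B3LYP-D3(BJ)/def2-SVP, PBE0-D3(BJ)/def2-SVP//B3LYP-D3(BJ)/def2-SVP lowers the barrier, counted from the separated molecules, by 1.7 kcal/mol, both in electronic energy in the gas phase. Set against B3LYP-D3(BJ)/def2-SVP, ωB97X-D/def2-SVP//B3LYP-D3(BJ)/def2-SVP raises the barrier, counted from the separated molecules, by 4.0 kcal/mol, both in electronic energy in the gas phase.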